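Take `C/[CH:9]=[CH:3]/[CH:6]=[CH:4]/CO.O=C1OC[CH:2]=[CH:5]1>>C[C@H:9]1[CH:3]=[CH:6][C@@H:4](CO)[C@@H:5]2C(=O)OC[C@H:2]12`. Two bonds have to form, C9-C2 and C4-C5. C9-C3 drops to a single bond, C6-C4 drops to a single bond and C2-C5 drops to a single bond, while C3-C6 rises to a double bond. The reacting atoms form a ring of six atoms, and the transition state has the exo shape.

What can be read off the drawing? C9 carries a methyl group. C2 stands next to the methylene carbon of the partner's ring, and C5 stands next to its carbonyl carbon. C4 carries a hydroxymethyl group, so a carbon is attached there. The second member of the pair keeps all of this and changes that one group: its diene is `C/[CH:9]=[CH:3]/[CH:6]=[CH:4]/OC`, with a methoxy group on C4, so an oxygen is attached there, and its partner is again `O=C1C=CCO1`. The change therefore sits directly on an atom that gains a bond.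

What has to be known now? Does a change on C4 alter the barrier at all, and by how much? Does it reach C4-C5 alone, or also C9-C2 at the other end of the diene? And does it alter where the step ends?

The barrier comes before anything else. What follows is electronic energy at ωB97M-V/def2-TZVP on geometries from B3LYP-D3(BJ)/def2-SVP in the gas phase, with each barrier counted from the separated molecules, wherever nothing else is named. Between the two dienes, from the methoxy member to the hydroxymethyl member the barrier in electronic energy above the separated molecules at ωB97M-V/def2-TZVP//B3LYP-D3(BJ)/def2-SVP in the gas phase goes down by 2.1 kcal/mol, from 19.3 kcal/mol to 17.2 kcal/mol.

One number says nothing about the structure at the top of the barrier, and each bond has to be looked at there. Charges are IAO charges and bond orders are Wiberg bond orders in the IAO basis, at B3LYP-D3(BJ)/def2-SVP. The group stands on C4. The bond to ask about next is C4-C5. How far has it come in each member? The share of its change in bond order that C4-C5 has made at the transition state of the hydroxymethyl member, 31%, is larger than that at the transition state of the methoxy member, 25%. And what of C9-C2, at the other end of the diene? The share of its change in bond order that C9-C2 has made at the transition state of the hydroxymethyl member, 41%, is smaller than that at the transition state of the methoxy member, 49%. Within a single member, how do the two new bonds stand against each other? At the transition state of the methoxy member, C9-C2 is further along than C4-C5. Where on the path does the saddle point stand? The transition state is early in both members.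

Where does the step end? The reaction energy in electronic energy between the separate, relaxed molecules of the two sides at ωB97M-V/def2-TZVP//B3LYP-D3(BJ)/def2-SVP in the gas phase for the hydroxymethyl member, -44.0 kcal/mol, is lower than that for the methoxy member, -38.0 kcal/mol. How far does the gap between the barriers hang on the method? The barrier in electronic energy above the separated molecules at B3LYP-D3(BJ)/def2-SVP in the gas phase for the methoxy member, 11.3 kcal/mol, is higher than that for the hydroxymethyl member, 9.1 kcal/mol.

A sceptic still wants the charges, beginning with C4, the atom that holds the group. The charge on C4 at the transition state of the methoxy member, 0.12 e, is more positive than that at the transition state of the hydroxymethyl member, -0.09 e. What of the two ends of C9-C2? The two members are about the same in the charge on C9 and the charge on C2, all at the transition state. C5, the atom that C4 has to bond to, is still open. The charge on C5 at the transition state of the methoxy member, -0.28 e, is more negative than that at the transition state of the hydroxymethyl member, -0.24 e.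

Does the charge on C5 go along with the barrier here?

In this pair the lower barrier in electronic energy above the separated molecules at ωB97M-V/def2-TZVP//B3LYP-D3(BJ)/def2-SVP in the gas phase goes with the less negative charge on C5 at the transition state.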